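Notes to self, starting from the groups at the reacting atoms as drawn. On the left stands `c1ccc(O[C:8]([CH:7]=[C:10]=[O:6])=[O:5])cc1`: C8 bears a phenoxy group and a double bond to O5, and its other neighbour, C7, carries one hydrogen and belongs to the ketene unit, with C10 in the middle, double-bonded to both C7 and O6. Beside it stands `FC(F)C[CH:9]=[O:1]`, an aldehyde: C9 carries one hydrogen, a double bond to O1 and a methylene group, and the next carbon along that chain bears two fluorines and one hydrogen. The product side is the single molecule `FC(F)C[C@@H:9]1[O:5][C:8](Oc2ccccc2)=[CH:7][C:10](=[O:6])[O:1]1`. As drawn, from left to right, this step is a [4+2] cycloaddition of an alpha-oxoketene with a carbonyl compound to a 1,3-dioxin-4-one.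

Two bonds form, and each joins one reactant to the other. O5-C9 forms between the ester carbonyl oxygen and the aldehyde carbon. C10-O1 forms between the central ketene carbon and the aldehyde oxygen. No atom pair comes apart completely. Three drawn double bonds are gone on the product side: C9-O1 drops to a single bond, O5-C8 drops to a single bond, and C7-C10 drops to a single bond. C8-C7 rises to a double bond. The product has one new ring of six atoms, four carbons and two oxygens, beside the phenyl ring it has inherited. In that new ring, C9 stands between O5 and O1. C9 has no stereo mark in the aldehyde, and in the product it is a stereocentre, drawn as one configuration. C8 is now a ring carbon bearing the phenoxy group, and C10 is the ring carbonyl carbon.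

Both levels are run on one set of geometries, from B3LYP-D3(BJ)/def2-SVP; electronic energies in the gas phase are used throughout; reaction energies are differences between the separate, relaxed molecules of the two sides. This step's reaction energy is -24.3 kcal/mol at B3LYP-D3(BJ)/def2-SVP and -16.7 kcal/mol at B3LYP-D3(BJ)/def2-TZVP; the shift is +7.6 kcal/mol. Within the class, over 473 counted steps, shifts run from +6.4 kcal/mol to +9.2 kcal/mol in eight cases of ten, with a median of +7.6 kcal/mol; this step, one of those counted, lies inside that span. For a further step in this class, its reaction energy at B3LYP-D3(BJ)/def2-SVP plus 7.6 kcal/mol stands for the one at B3LYP-D3(BJ)/def2-TZVP, usually to within 1.6 kcal/mol (how far the span above reaches from its median); it is the shift's spread that the margin measures: how near either level comes to the true value is another matter. On this step -24.3 kcal/mol plus 7.6 kcal/mol gives -16.7 kcal/mol, which is the value computed at B3LYP-D3(BJ)/def2-TZVP to the tenth.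

How often such an estimate holds was counted on some computed cases of the class; for further cases it may hold less often.

With the geometries unchanged, a better level, ωB97M-V/def2-TZVP, gives this step a reaction energy of -22.9 kcal/mol.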